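We start with the frontier orbitals of the two molecules on the board, which meet in the reaction `FC(F)(F)[C:4]#[N+:1][S-:8].C/[CH:2]=[N:3]/c1ccc([N+](=O)[O-])cc1>>C[C@H:2]1[S:8][N:1]=[C:4](C(F)(F)F)[N:3]1c1ccc([N+](=O)[O-])cc1`. Here partner A is `FC(F)(F)[C:4]#[N+:1][S-:8]`, which bears N1, C4 and S8, and partner B is `C/[CH:2]=[N:3]/c1ccc([N+](=O)[O-])cc1`, which bears C2 and N3. For partner A we write down the HOMO of partner A at -6.9 eV at B3LYP-D3(BJ)/def2-SVP and the LUMO of partner A at -1.7 eV at B3LYP-D3(BJ)/def2-SVP. For partner B we write down the HOMO of partner B at -6.9 eV at B3LYP-D3(BJ)/def2-SVP and the LUMO of partner B at -2.5 eV at B3LYP-D3(BJ)/def2-SVP. Which pairing of a filled orbital with an empty one lies closer? The gap from the HOMO of partner B to the LUMO of partner A at B3LYP-D3(BJ)/def2-SVP, 5.3 eV, is larger than the gap from the HOMO of partner A to the LUMO of partner B at B3LYP-D3(BJ)/def2-SVP, 4.5 eV.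

As drawn, from left to right, this step is a 1,3-dipolar cycloaddition of a nitrile sulfide to an imine.

Now let us read the drawing atom by atom. In partner A, C4 carries the trifluoromethyl group and is triply bonded to N1, and N1 is joined to S8; the formal plus charge sits on N1 and the formal minus charge on S8. In partner B, C2 carries a methyl group and a hydrogen and is doubly bonded to N3, and N3 carries a benzene ring with a nitro group opposite the point of attachment. Two bonds form, C4-N3 and S8-C2. C4-N1 drops to a double bond, and N3-C2 drops to a single bond. The product holds a five-membered ring.

That leaves us with several open questions. How long are the two new bonds at the saddle point, and how far has each come? Which partner gives electrons? What does it cost to bend each partner into shape?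

We take the geometry first. The saddle point has a single imaginary frequency of 308i cm-1, and the optimised structure shows C4-N3 at 1.98 Å and S8-C2 at 3.07 Å at the transition state. The finished ring has C4-N3 at 1.39 Å at the product end of the path and S8-C2 at 1.86 Å.

To talk about progress we need a convention: bond orders are Wiberg bond orders in the IAO basis and charges are IAO charges, at B3LYP-D3(BJ)/def2-SVP. The bond order of C4-N3 at the transition state, 0.34, is larger than that of S8-C2, 0.14. C4-N3 has covered 29% of the way to its product bond order at the transition state, and S8-C2 has covered 14% of the way to its product bond order. On average the two forming bonds stand at 22% of their change in bond order, and the calculation has a synchronicity of 0.66 at the transition state. On the two old multiple bonds we find a C4-N1 bond order of 2.16 at the transition state and an N3-C2 bond order of 1.69. Where between reactant and product does this place us? The saddle point is early.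

Which way has charge moved by this point? Partner B has given up 0.15 e of charge at the transition state, and partner A has taken up 0.15 e of charge at the transition state.

Next come the energies, and the level is ωB97M-V/def2-TZVP//B3LYP-D3(BJ)/def2-SVP in the gas phase, the energies are given in electronic energy and a barrier is counted from the separated molecules, unless something else is named. What does the bending cost? The electronic distortion energy of partner B at B3LYP-D3(BJ)/def2-SVP in the gas phase, 1.3 kcal/mol, is smaller than that of partner A, 12.5 kcal/mol. Between the bent molecules the calculation has an electronic interaction energy of -18.9 kcal/mol between the two distorted partners at the transition state at B3LYP-D3(BJ)/def2-SVP in the gas phase.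

How high is the barrier? From the separated molecules the calculation gives a -0.8 kcal/mol barrier at ωB97M-V/def2-TZVP//B3LYP-D3(BJ)/def2-SVP in the gas phase, in electronic energy, above the separated molecules. The same saddle point carries a 7.8 kcal/mol barrier at ωB97M-V/def2-TZVP//B3LYP-D3(BJ)/def2-SVP in the gas phase, in electronic energy, above the complex of the two partners.

Counted from the separated molecules this barrier is negative: the two first bind to a complex 8.6 kcal/mol below them, and the saddle point still lies below where they started.

Where does the step end? The closed ring comes with a reaction energy of -51.2 kcal/mol at ωB97M-V/def2-TZVP//B3LYP-D3(BJ)/def2-SVP in the gas phase, in electronic energy, between the separate, relaxed molecules of the two sides.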